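`CCC(=O)[C:3]1=[C:6](c2ccccc2)[O:9][C:7](=[O:5])[C:8]1=[O:2]>>CCC(=O)[C:3]([C:6](c1ccccc1)=[O:9])=[C:8]=[O:2].[C-:7]#[O+:5]`

`c1ccc([C:6]2=[C:3](C3OCCO3)[C:8](=[O:2])[C:7](=[O:5])[O:9]2)cc1>>[O+:5]#[C-:7].c1ccc([C:6](=[O:9])[C:3](C2OCCO2)=[C:8]=[O:2])cc1`

As drawn, from left to right, either reaction is a loss of carbon monoxide from a furan-2,3-dione to an alpha-oxoketene.

One change between the two structures: the group on C3. The propanoyl member has a propanoyl group there, bound through its carbonyl carbon. The 1,3-dioxolan-2-yl member has a 1,3-dioxolan-2-yl group, a saturated ring bound through the carbon between its two oxygens. The rest of the drawing is the same in both, so one account does for the pair.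

Each reactant has a five-membered ring of four carbons and one oxygen. Going round it: C3, C6, O9, C7, C8, and back to C3. C3-C6 is the ring double bond, and C6 carries a phenyl group. C7 is a carbonyl carbon with O5, C8 a second one with O2.

Two bonds break, O9-C7 and C7-C8, and no bond forms between atoms that were apart. C7 leaves with O5 as carbon monoxide, and C7-O5 becomes a triple bond. In the opened chain, O9-C6 rises to a double bond, C3-C6 drops to a single bond, and C8-C3 rises to a double bond. The other product is the alpha-oxoketene: C3 bound to the ketene carbon C8, which keeps O2, and to the benzoyl carbon C6.

C3 itself is in neither breaking bond. It stands next to C8, one end of the breaking C7-C8 bond, and the changed group stays on C3 in the ketene.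

One set of geometries, from the gas phase, serves both media; every barrier below is an electronic energy at B3LYP-D3(BJ)/def2-SVP; both members' barriers are counted from the reactant at its lowest located minimum; which barrier is the lower is said only for gaps over 1.0 kcal/mol.

In the gas phase, the propanoyl member has a barrier of 33.6 kcal/mol and the 1,3-dioxolan-2-yl member one of 32.4 kcal/mol; the gap is 1.2 kcal/mol, and the lower barrier is the 1,3-dioxolan-2-yl member's.

For the propanoyl member the barrier in a conductor-like polarizable continuum model of toluene is 34.0 kcal/mol, for the 1,3-dioxolan-2-yl member it is 33.9 kcal/mol; the gap, 0.1 kcal/mol, is too close to call.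

Set against the gas phase, the conductor-like model of toluene moves the propanoyl member's barrier by +0.4 kcal/mol and the 1,3-dioxolan-2-yl member's by +1.5 kcal/mol; the gap between the two, counted as the 1,3-dioxolan-2-yl member's barrier less the propanoyl member's, changes from -1.2 kcal/mol to -0.1 kcal/mol, by 1.1 kcal/mol.

With 345 pairs of 238 reactions of this class counted, the median size of a barrier's move is 1.6 kcal/mol, that of a gap's move 0.2 kcal/mol; 0.5 kcal/mol or less holds for eight of ten gaps; counted over the 196 pairs whose gap is called in the gas phase: the same order in the conductor-like model of toluene in 185, the other order in none, too close to call in 11; this pair is one of those counted.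

As for a further pair of this class, the estimate of the gap in the conductor-like model of toluene is the gap in the gas phase, to within 0.5 kcal/mol in eight cases of ten; against a gap's 0.2 kcal/mol, a barrier's own median move is 1.6 kcal/mol: twice as much or more; these numbers leave aside how near the continuum model comes to the truth.

For this pair the gap's move is 1.1 kcal/mol: beyond the 0.5 kcal/mol of eight in ten; the pair's order, called in the gas phase, comes too close to call in the conductor-like model of toluene.

How often such an estimate holds was counted on some computed cases of the class; for further cases it may hold less often.

Outside that comparison, on the same geometries, the more reliable ωB97M-V/def2-TZVP gives gas-phase barriers of 29.6 kcal/mol for the propanoyl member and 31.1 kcal/mol for the 1,3-dioxolan-2-yl member. By those values the propanoyl member has the lower barrier, the reverse of the order found above. In toluene, by the same solvent shifts as above, they become 30.0 kcal/mol for the propanoyl member and 32.6 kcal/mol for the 1,3-dioxolan-2-yl member, so there the propanoyl member has the lower barrier.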